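What can a forecaster see here? The drawn structures and the bonds that change, and nothing of any energy or length. The step as drawn is `c1c2OCCOc2ccc1N1CCN(Cc2c[c:4]([O-:5])c(F)cc2)CC1.c1([CH2:9][Br:3])ccc(F)cc1>>O1c2c(OCC1)cc(N1CCN(Cc3ccc([c:4]([O:5][CH2:9]c4ccc(F)cc4)c3)F)CC1)cc2.[Br-:3]`. The drawing shows a displacement of halide from an alkyl halide by an aryloxide. Which atoms have to be watched? The substrate bears the negative oxygen O5 on C4, with a fluorine on the neighbouring ring carbon and a methylene link to a piperazine, whose other nitrogen carries a benzodioxane unit. The fluorobenzyl bromide bears Br3 on its methylene carbon C9. O5-C9 forms and C9-Br3 breaks, and bromide is the second product.

How hard should this attack be? The forecaster reasoned that delocalization and the ortho fluorine would make O5 a weaker base and raise the barrier. It argued that bromide would be a good leaving group and that the benzylic ring would lower the cost at C9. The forecaster judged that the piperazine and benzodioxane portion would lie far from the reacting atoms and mainly add contacts. From these reasons the forecaster inferred a single figure for the barrier. And what of the two changing bonds? The forecaster assumed that a benzylic transition state would be loose, and it guessed a length for O5-C9 and for C9-Br3.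

None of this can be checked by looking at a drawing, so the numbers have to come from somewhere stated. Both energies and geometries stem from OrbMol v2 (a neural network potential). Barriers start from the two partners' complex, as gas-phase electronic energy, unless noted. How high is the saddle point, then? The calculation returns a barrier that comes to 9.7 kcal/mol. The blind forecast of 10.0 kcal/mol for the barrier was 0.3 kcal/mol too high. The barrier rests on one initial conformer.

How are the three reacting atoms arranged at that point? The optimised structure has O5-C9-Br3 at 166° in the transition state. And how much bonding do the changing bonds carry there? Bond orders (Wiberg) and charges stem from GFN2-xTB. The saddle point carries O5-C9 with a bond order of 0.27 in the transition state, C9-Br3 with a bond order of 0.50 and O5-C4 with a bond order of 1.33. Does charge move between the partners? The substrate has given up charge at the saddle point, and the fluorobenzyl bromide has taken up charge at the saddle point.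

Now the distances. What does the new bond measure once it is made? The product shows O5-C9 measuring 1.45 Å at the product end. The saddle point shows O5-C9 of length 2.10 Å at the saddle. The forecast of 2.03 Å for O5-C9 proved 0.07 Å too short. And the bond to bromide? The reactant has C9-Br3 measuring 2.00 Å at the path's reactant end, and the saddle point has a C9-Br3 distance of 2.43 Å at the transition state. The forecast of 2.37 Å for C9-Br3 was 0.06 Å too short. The potential aims to copy ωB97M-V in def2-TZVPD.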